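`COC(=O)[C:1](C#N)=[N+:8]=[N-:7].CC(=O)O[CH:6]=[CH2:4]`

Look at the ring in which everything happens. At the transition state the reacting atoms form a ring of five: C1, N8 and N7 from the diazo compound `COC(=O)[C:1](C#N)=[N+:8]=[N-:7]`, C4 and C6 from the vinyl acetate `CC(=O)O[CH:6]=[CH2:4]`. C1 carries the methyl ester group and the cyano group, and N7 is the terminal nitrogen with the formal negative charge. C6 is the alkene carbon that bears the acetoxy group, and C4 is the methylene end.

What has to happen for the ring to close? Two bonds form. C1-C6 forms between the two substituted carbons. N7-C4 forms between the terminal nitrogen and the methylene end. Inside the partners, C1-N8 drops to a single bond, and C6-C4 drops to a single bond too. The product is `COC(=O)[C@:1]1(C#N)[N:8]=[N:7][CH2:4][C@@H:6]1OC(C)=O`, a five-membered ring with a nitrogen-nitrogen double bond, and C1 and C6 are now stereocentres.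

That leaves you with questions the drawing cannot settle. Where on the path does the transition state lie? How high is it? How long are the two new bonds at given points of the path, and how much bonding is in them?

Two conventions, then we walk. On the energies, what follows is electronic energy at B3LYP-D3(BJ)/def2-SVP in the gas phase wherever nothing else is named, with each barrier counted from the complex of the two partners. On the bonding, the bond orders are of Wiberg's kind, in the IAO basis.

Start near the reactant end and watch the two gaps, carbon to carbon and nitrogen to carbon. In the calculation, at 25% of the stretch of the path in which the bonds change the electronic energy at B3LYP-D3(BJ)/def2-SVP in the gas phase is 20.9 kcal/mol above the complex of the two partners, with C1-C6 at 2.50 Å (bond order 0.14), N7-C4 at 2.23 Å (0.21).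

Where is the top? The computed path answers that the transition state lies at 45% of the stretch of the path in which the bonds change. As for its character, judged by how far the bond changes have come, the transition state is central. How high is it? The saddle point stands for a 25.0 kcal/mol barrier in electronic energy above the complex of the two partners at B3LYP-D3(BJ)/def2-SVP in the gas phase. On the same geometry a second method yields a 28.7 kcal/mol barrier in electronic energy above the complex of the two partners at ωB97M-V/def2-TZVP//B3LYP-D3(BJ)/def2-SVP in the gas phase.

Is there a stop on the way, an intermediate with only one bond made? As the calculation finds, the path runs in one stage.

And where does each new bond reach its midpoint? For the carbon-carbon bond, C1-C6 is half changed at 58% of the stretch of the path in which the bonds change. For the nitrogen-carbon bond, N7-C4 is half changed at 48% of that stretch.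

Now go to the product end and look at the same two distances again, along with the energy. There at 95% of the stretch of the path in which the bonds change the electronic energy at B3LYP-D3(BJ)/def2-SVP in the gas phase is 1.5 kcal/mol below the complex of the two partners, with C1-C6 at 1.78 Å (bond order 0.83), N7-C4 at 1.53 Å (0.96).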